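Start with what you can read off the drawing: `C[Si](C)(C)[C:6]1=[C:8](C(F)(F)F)[N:9](C)[C:2](=[O:1])[C:5]1=O` is a five-membered ring. C8 carries a trifluoromethyl group, N9 a methyl group, C2 and C5 are carbonyl carbons, and C6 carries a trimethylsilyl group. Now compare `CC(=O)N(C)[C:6]1=[C:8](C(F)(F)F)[N:9](C)[C:2](=[O:1])[C:5]1=O`: here C6 carries an acetyl(methyl)amino group, and everything else stays as it was.

What happens to these rings? Here is the step for the trimethylsilyl member: `C[Si](C)(C)[C:6]1=[C:8](C(F)(F)F)[N:9](C)[C:2](=[O:1])[C:5]1=O>>C[Si](C)(C)[C:6](=[C:5]=O)/[C:8](C(F)(F)F)=[N:9]/C.[C-:2]#[O+:1]`. You can see that N9-C2 breaks and C2-C5 breaks, and C2 leaves with O1 as carbon monoxide. C5-C6 rises to a double bond, C6-C8 drops to a single bond, N9-C8 rises to a double bond, and C2-O1 rises to a triple bond. What stays is an open chain with a ketene at C5 and C6 and an imine at C8 and N9.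

Where does the varied group sit? It sits on C6, next to C5, which loses its bond to C2.

What would you expect from the structures alone? The forecaster reasoned that the transition state would already look much like the ketene. It expected silicon to stabilize the negative character of the ketene end. It argued that the amide nitrogen would stabilize the closed ring by donating into C6-C8. The forecaster thought this nitrogen would destabilize the ketene end. It concluded that the trimethylsilyl member should have the lower barrier. It guessed a size for the gap as well.

The level is ωB97M-V/def2-TZVP//B3LYP-D3(BJ)/def2-SVP in the gas phase and the energies are given in electronic energy, unless something else is named; a barrier is counted from the reactant at its lowest located minimum. On the order of the two members, the blind forecast that the trimethylsilyl member would have the lower barrier holds: the barrier in electronic energy above the reactant at its lowest located minimum at ωB97M-V/def2-TZVP//B3LYP-D3(BJ)/def2-SVP in the gas phase for the trimethylsilyl member, 43.9 kcal/mol, is lower than that for the acetyl(methyl)amino member, 47.1 kcal/mol. The blind forecast of 5.0 kcal/mol for the gap by which the trimethylsilyl member would lie below the other, both barriers taken in electronic energy above the reactant at its lowest located minimum at ωB97M-V/def2-TZVP//B3LYP-D3(BJ)/def2-SVP in the gas phase, came out 1.8 kcal/mol too large, which counts as a hit. With the group on C6 as the one change, the barrier in electronic energy above the reactant at its lowest located minimum at ωB97M-V/def2-TZVP//B3LYP-D3(BJ)/def2-SVP in the gas phase of the trimethylsilyl member lies 3.2 kcal/mol below that of the acetyl(methyl)amino member.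

Now look at each transition state. C5 stands next to C6. Start with C2-C5. In the calculation, C2-C5 at the transition state of the trimethylsilyl member, 2.19 Å, is shorter than that bond at the transition state of the acetyl(methyl)amino member, 2.25 Å. The other bond to C2 is N9-C2, and in the computed structures N9-C2 at the transition state of the trimethylsilyl member, 2.03 Å, is shorter than that bond at the transition state of the acetyl(methyl)amino member, 2.18 Å.

Next, bond orders: by bond order is meant the Wiberg bond order in the IAO basis, at B3LYP-D3(BJ)/def2-SVP. How far have the two breaking bonds come? The mean share of their change in bond order that the two breaking bonds have made at the transition state of the acetyl(methyl)amino member, 76%, is larger than that at the transition state of the trimethylsilyl member, 69%. Where on the path do these saddle points stand? The transition state is late in both members. And how evenly do the bonds change? The synchronicity at the transition state of the acetyl(methyl)amino member, 0.96, and that at the transition state of the trimethylsilyl member, 0.98, are about the same.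

Where does the step end? The reaction energy in electronic energy between the separate, relaxed molecules of the two sides at ωB97M-V/def2-TZVP//B3LYP-D3(BJ)/def2-SVP in the gas phase for the acetyl(methyl)amino member, 30.1 kcal/mol, is higher than that for the trimethylsilyl member, 21.5 kcal/mol.

Does the N9-C2 distance at the transition state go along with the barrier in this pair?

In this pair the lower barrier in electronic energy above the reactant at its lowest located minimum at ωB97M-V/def2-TZVP//B3LYP-D3(BJ)/def2-SVP in the gas phase goes with the shorter N9-C2 distance at the transition state.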